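`[c:2]1([n:8]ccs1)[NH:5][C:1](=[O:6])[c:7]1[c:4](nc2c(C(F)(F)F)cccc2c1O)[C@H](CC)NC(=O)C`

I start with the rings. There is a quinoline, a benzene fused to a pyridine, and there is a thiazole, where a sulfur and N8 both sit on C2. An amide joins the two ring systems: C7 of the quinoline carries C1, C1 carries O6 and N5, and N5 carries H5 and C2 of the thiazole.

Here is the molecule: `[c:2]1([n:8]ccs1)[NH:5][C:1](=[O:6])[c:7]1[c:4](nc2c(C(F)(F)F)cccc2c1O)[C@H](CC)NC(=O)C`.

No bond forms or breaks: this is a rotation about the carbon-nitrogen bond of an N-aryl amide.

The moving part is C1-N5. On its carbon end I find O6 and C7. On its nitrogen end I find H5 and C2. I look at the neighbours next. C7 sits between C4 and a ring carbon bearing a hydroxyl group. C4 is bonded to the ring nitrogen of the pyridine and carries a side chain: one carbon bearing an ethyl group and an acetylated amino group. The trifluoromethyl group sits on the benzene ring, far from the amide.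

Energies and coordinates were obtained with a neural network potential, OrbMol v2.

The drawing leaves me several questions. Which group on N5 faces O6 at each end? Where do the groups go halfway round? Does C1-N5 stretch, and does C1-O6 respond? Does N5 stay flat? How do the two rings tilt against the amide? What does the turn cost?

I take the ends first. In the first minimum C2 stands on the side of O6, and in the second minimum H5 does. The dihedral angle O6-C1-N5-C2 reads -64° at the transition state, against about 0° in the first minimum and about -175° in the second minimum. At the saddle point the dihedral angle O6-C1-N5-H5 comes to 69°; it is about 175° in the first minimum and about 5° in the second minimum. At the saddle point both groups on N5 lean toward O6, one on each face of the carbonyl plane.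

Now the bonds. At the transition state C1-N5 comes to 1.44 Å; it is 1.36 Å in the first minimum and 1.37 Å in the second minimum. C1-O6 stands at 1.20 Å in the transition state, against 1.22 Å in the first minimum and 1.21 Å in the second minimum.

Then the nitrogen. At the saddle point the angle sum at N5 comes to about 345°; it is 360° in the first minimum and 360° in the second minimum.

Then the rings. The tilt about C7-C1, counted from flat, moves from about 50° through about 50° at the saddle point to about 85°. In the first minimum the tilt about N5-C2, counted from flat, is about 0°, at the transition state about 30°, in the second minimum about 10°.

The potential imitates ωB97M-V with def2-TZVPD.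

Now I read the energy path.

The measure is gas-phase electronic energy, from the first minimum.

The path crosses a saddle point 18.3 kcal/mol above the start.

The barrier comes from one initial conformer.

The end lies 2.3 kcal/mol above the start. I also note a return barrier of 16.0 kcal/mol.

Only one of the two paths over the top was calculated.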